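In `COC(=O)O[C:9]1=[CH:8][CH:5]=[CH:4][C@@H:6]1[SiH:3](C)C>>COC(=O)O[C@@:9]1([SiH:3](C)C)[CH:8]=[CH:5][CH:4]=[CH:6]1`, the reacting ring atom C6 carries a dimethylsilyl group and one hydrogen, and the silicon Si3 of that group is joined to two methyl groups and one hydrogen of its own. Next to C6 stands C9, which carries the single-bonded oxygen of a methyl carbonate group and no hydrogen. C8, C5 and C4 each carry one hydrogen and no other substituent.

The step drawn here, read from left to right, is a [1,5]-sigmatropic shift of a silyl group around a cyclopentadiene ring.

The reactant `COC(=O)O[C:9]1=[CH:8][CH:5]=[CH:4][C@@H:6]1[SiH:3](C)C` is a cyclopentadiene, a five-membered ring of carbon atoms. Going round this ring, C9 is double-bonded to C8, C8 is single-bonded to C5, C5 is double-bonded to C4, and C4 and C9 are each single-bonded to C6. Of the five ring atoms, C6 is the one saturated carbon, with four single bonds: to C9, to C4, to its hydrogen and to Si3. The carbonate oxygen therefore stands on a doubly bonded ring carbon, directly beside the carbon that holds the silicon.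

The product `COC(=O)O[C:9]1([SiH:3](C)C)[CH:8]=[CH:5][CH:4]=[CH:6]1` is again a cyclopentadiene, and its saturated ring carbon is C9. This atom now carries the carbonate oxygen and the dimethylsilyl group on the same carbon, and C6 carries its hydrogen alone. Between these two structures, one bond forms and one breaks: Si3-C9 forms and Si3-C6 breaks. The silicon thus passes from one ring atom to the ring atom directly bonded to it.

The four other changes lie inside the ring. C9-C8 drops to a single bond, and C5-C4 drops to a single bond. C8-C5 rises to a double bond, and C6-C4 rises to a double bond. The five ring atoms stay joined in the same sequence throughout the step, and the hydrogen on C6 stays on that atom. The carbonate group, the two methyl groups and the hydrogen on silicon appear unchanged on each side of the reaction.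

Energies are electronic, at B3LYP-D3(BJ)/def2-SVP in the gas phase, counted from the minimum at the reactant end of the path; how far a bond has come means the share made of its change in Wiberg bond order between the path's two ends. 17.2 kcal/mol is the barrier, +8.6 kcal/mol the reaction energy. The saddle point in numbers: Si3-C9 2.20 Å (bond order 0.41) and Si3-C6 2.27 Å (bond order 0.33). At the saddle point the two forming and breaking bonds have come 57% of their way on the mean; its class, 152 steps computed alike, has a median of 51%, with eight of ten from 49% to 54%: this step lies over the upper end of that span. Up to a reaction energy of +1.4 kcal/mol, their median, these steps make up the half with the lower reaction energies, with saddle points at a median of 50%; the other half at 52%: in this class the bonds have come less far at the saddle points of the steps with the lower reaction energies; this step is of the half with the higher reaction energies. Three classes, computed alike and ordered by their median reaction energies, each with that median and, behind it, the median of how far the bonds have come at its saddle points: 67 steps of the kind an allylboration of an aldehyde: -36.4 kcal/mol, 38%; 614 steps of the kind a hetero-Diels-Alder reaction of a diene with a heterodienophile: -15.4 kcal/mol, 43%; this step's own class, 152 steps: +1.4 kcal/mol, 51%.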